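The starting material is a four-membered lactam ring with two methyl groups on the carbon next to the carbonyl group. The product is drawn as an open chain that carries a hydroxyl group, a cationic methylene end and an anionic methylene end.

`C[C:3]1([CH3:10])[C:7](=[O:8])[NH:9][CH2:4]1>>C[C:3](=[C:7]([OH:8])[NH:9][CH2-:4])[CH2+:10]`

As drawn, O8-H10 forms, while C10-H10 and C3-C4 break.

Atom by atom, the IAO charge, at B3LYP-D3(BJ)/def2-SVP, in e at the reactant end of the path, then at the transition state, then at the product end: C10 -0.38, -0.59, -0.37; H10 0.14, 0.34, 0.35; O8 -0.46, -0.41, -0.50; C7 0.42, 0.42, 0.18; C3 0.00, 0.03, -0.02; C4 -0.14, -0.31, -0.37; N9 -0.35, -0.24, -0.11.

C10 is the carbon of the methyl group that gives up its hydrogen, and it ends as the cationic methylene end of the drawing; in the calculation C10 is more negative at the transition state than at either end of the path: by 0.21 e than at the reactant end, by 0.22 e than at the product end. H10 is the hydrogen that leaves this methyl carbon and ends on the carbonyl oxygen O8, and among the named atoms H10 has become more positive by 0.20 e on the way to the transition state, more than any other. Signs left aside, there is more charge on the named atoms at the transition state than at the reactant end of the path or at the product end.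

Once more in the order reactant end of the path, transition state, product end, the bonds that change, apart from C3-C7, which goes from a single to a double bond in the drawing, have these Wiberg orders (IAO basis, at B3LYP-D3(BJ)/def2-SVP): O8-H10 0.00, 0.65, 0.84; C10-H10 0.96, 0.17, 0.01; C3-C4 0.96, 0.55, 0.02; C3-C10 1.01, 1.35, 1.71; C7-O8 1.76, 1.30, 1.02; C4-N9 0.99, 0.98, 1.35.

C10-H10 is the bond from the methyl carbon to its hydrogen, and C3-C4 is the ring bond between the quaternary carbon and the ring methylene group next to nitrogen; among the bonds that form or break the one furthest along at the transition state is C10-H10, which breaks, at 84% of its change in bond order; the one least far along is C3-C4, which breaks, at 44%. The Wiberg orders of an atom's own changing bonds, summed at the reactant end of the path, then at the transition state, then at the product end: C10 (C10-H10 and C3-C10): 1.97, 1.52, 1.72, with its lowest value at the transition state; H10 (O8-H10 and C10-H10): 0.96, 0.82, 0.85, with a value at the transition state that is neither its lowest nor its highest by as much as 0.10. Of every 100 named atoms, in the steps computed for this set as this one was, that have two or more changing bonds and are more negative at the transition state than at either end of the path, the sum of these bonds' orders is lowest at the transition state, by 0.10 or more against both ends, in 95, neither lowest nor highest by that much in 5, and highest in 0; C10 is one of the 95 with the lowest sum at the transition state.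

For the hydrogen transfer from the methyl group to O8 with opening of the lactam ring in the same step, the computed path has a barrier in electronic energy above the minimum at the reactant end of the path at ωB97M-V/def2-TZVP//B3LYP-D3(BJ)/def2-SVP in the gas phase that comes to 89.8 kcal/mol.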